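Which carbon of the alkyne `[CH:6]#[C:9]CC(C)C` ends up bonded to the oxygen of the nitrone `[CH2:8]=[N+:2]([O-:1])CC`? The nitrone is a chain of three atoms: O1 is joined to N2, and N2 bears the ethyl group and a double bond to the methylene carbon C8. The alkyne carries its triple bond between C6, which bears a hydrogen, and C9, which bears the isobutyl group. The two ends of the nitrone chain, O1 and C8, each take one carbon of that triple bond, and a ring of five atoms closes from O1, N2, C8, C6 and C9. The two ends of the chain are different and the two alkyne carbons are different, so two pairings exist.

One pairing is drawn as `CC[N+:2](=[CH2:8])[O-:1].CC(C)C[C:9]#[CH:6]>>CC[N:2]1[CH2:8][CH:6]=[C:9](CC(C)C)[O:1]1`. Here C8-C6 forms and O1-C9 forms: the carbon with the isobutyl group lands on oxygen, and the product is `CC[N:2]1[CH2:8][CH:6]=[C:9](CC(C)C)[O:1]1`. This is the path with the substituted carbon at oxygen. The other pairing swaps the partners: C8-C9 forms and O1-C6 forms, the carbon with the isobutyl group lands on C8, and the product is `CC[N:2]1[CH2:8][C:9](CC(C)C)=[CH:6][O:1]1`. This is the path with the substituted carbon at carbon. In each product C8-N2 drops to a single bond and C6-C9 drops to a double bond, while the ethyl group stays on N2 and the isobutyl group stays on its carbon.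

Three questions stand open. What does each transition state look like? How high is each barrier? And in what do the two transition states differ?

Start with the path with the substituted carbon at oxygen, where the reacting atoms form a ring of five atoms at the transition state. The optimised structure shows C8-C6 at 2.14 Å and O1-C9 at 2.18 Å at the transition state of the substituted carbon at oxygen path. The bond orders are of Wiberg's kind, in the IAO basis, at B3LYP-D3(BJ)/def2-SVP; on that scale, the two forming bonds have made 32% of their change in bond order on average at the transition state of the substituted carbon at oxygen path.

The path with the substituted carbon at carbon also has a ring of five reacting atoms at its transition state, with the partners crossed: C8 pairs with C9 and O1 pairs with C6. Here the optimised geometry has C8-C9 at 2.16 Å and O1-C6 at 2.10 Å at the transition state of the substituted carbon at carbon path, and the two forming bonds have made 33% of their change in bond order on average.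

The energies come next. For these, unless the sentence names something else, read every energy as electronic energy at ωB97M-V/def2-TZVP on geometries from B3LYP-D3(BJ)/def2-SVP in the gas phase and every barrier as measured from the separated molecules. Between the two orientations of the alkyne, going from the substituted carbon at oxygen path to the substituted carbon at carbon path raises the barrier in electronic energy above the separated molecules at ωB97M-V/def2-TZVP//B3LYP-D3(BJ)/def2-SVP in the gas phase by 2.5 kcal/mol, from 13.1 kcal/mol to 15.6 kcal/mol. In the calculation, the substituted carbon at oxygen path is favoured over the substituted carbon at carbon path, of the paths computed.

What separates the two saddle points? Take their position along the path to begin with: the transition state is early in both paths. And how evenly do the two new bonds develop in each? The synchronicity at the transition state of the substituted carbon at carbon path, 0.91, is larger than that at the transition state of the substituted carbon at oxygen path, 0.85.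

The two products are isomers built on the same ring atoms. They differ in whether the isobutyl group stands on the ring carbon bonded to O1 or on the ring carbon bonded to C8. For these two products, the reaction energy in electronic energy between the separate, relaxed molecules of the two sides at ωB97M-V/def2-TZVP//B3LYP-D3(BJ)/def2-SVP in the gas phase on the substituted carbon at oxygen path, -50.9 kcal/mol, is lower than that on the substituted carbon at carbon path, -48.5 kcal/mol.

And the barriers at the level used for the geometries? The barrier in electronic energy above the separated molecules at B3LYP-D3(BJ)/def2-SVP in the gas phase on the substituted carbon at oxygen path, 8.1 kcal/mol, is lower than that on the substituted carbon at carbon path, 10.5 kcal/mol.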